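How high a barrier stands in this step: `C1[CH:5]N([C@H]2CCCC/C(=N\Nc3ccccc3)[C@@H]12)S(=O)(c1ccc(C)cc1)=O.N#C[CH:6]=[CH2:3]>>O=S(N1[C@@H]2[C@@H](/C(=N/Nc3ccccc3)CCCC2)C[C@@H:5]1[CH2:3][CH:6]C#N)(c1ccc(C)cc1)=O`? The drawing shows an attack of a carbon radical on an alkene that bears an acceptor group.

Nothing about that height can be taken on trust, so the drawn structures come first. Which bonds have to change, and which groups sit on the reacting atoms? The substrate carries a five-membered ring, with a sulfonyl group on its nitrogen, fused to a seven-membered ring that bears a phenylhydrazone group. C5 is the carbon with the unpaired electron, and it is bonded directly to that nitrogen. In the acrylonitrile, C3 is the methylene end and C6 carries the cyano group. One new bond is drawn: C5-C3 forms. C3-C6 turns into a single bond, and in the product the unpaired electron sits on C6, next to the cyano group.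

What has to be known next is the geometry. How far apart are C5 and C3 in the transition structure? The calculation shows C5-C3 of length 2.40 Å in the transition structure, against C5-C3 at 1.55 Å at the path's product end. And what of the alkene bond? Its computed lengths are C3-C6 at 1.33 Å at the reactant end of the path, C3-C6 at 1.35 Å in the transition structure and C3-C6 at 1.49 Å at the end of the path.

Only now can the energy be asked for. Here, counting starts at the partners' complex, in gas-phase electronic energy. OrbMol v2 (a neural network potential) gave both energies and geometries. The step faces a 4.6 kcal/mol barrier. One question remains: where does the step finish? The balance is a reaction energy that comes to -21.1 kcal/mol from one end of the path to the other. The start is one located arrangement of the partners, in one conformer, which need not be the lowest. The potential was fitted to ωB97M-V/def2-TZVPD.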